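What has to happen to the bonds in `C[c:2]1[cH:1][cH:3]c(=O)o[cH:9]1.c1ccc([C:8]#[CH:6])nc1>>C[C:2]1=[CH:1][C@H:3]2C(=O)O[C@@H:9]1[CH:6]=[C:8]2c1ccccn1`, and how high is the barrier?

Two bonds have to be made, C3-C8 and C9-C6, and none has to be broken outright; four others only change their order. Take the pyranone `C[c:2]1[cH:1][cH:3]c(=O)o[cH:9]1` and read round its six ring atoms. C3 stands next to the carbonyl carbon, then come C1, C2 with its methyl group, and C9, and the ring oxygen joins C9 back to the carbonyl carbon. C3 and C9 are the two ends of the carbon stretch C3, C1, C2, C9, and these ends take up the new bonds.

The other partner, `[CH:6]#[C:8]c1ccccn1`, is a terminal alkyne. C6 bears a hydrogen, and C8 bears a pyridine ring, attached through the ring carbon beside the nitrogen. The pairing as drawn puts C8, with its pyridine ring, on C3 beside the carbonyl carbon, and C6 on C9 beside the ring oxygen.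

Now the remaining bonds. C1-C2 rises to a double bond. C3-C1 and C2-C9 each drop to a single bond. C8-C6 drops to a double bond. The result is `C[C:2]1=[CH:1][C@H:3]2C(=O)O[C@@H:9]1[CH:6]=[C:8]2c1ccccn1`, in which C3 and C9 each carry one hydrogen and are the bridgeheads. Three bridges join them: C1 and C2 with the methyl group, C6 and C8 with the pyridine ring, and the carbonyl carbon with the ring oxygen. The six atoms C3, C1, C2, C9, C6 and C8 make up a new all-carbon ring. All these changes belong to the same step, so there is a single saddle point to ask about.

Each number in a solvent rests on single points at the gas-phase geometries, in electronic energy at B3LYP-D3(BJ)/def2-SVP, and is set against the gas phase; the barrier is counted from the complex of the two partners; up to 0.5 kcal/mol counts as about the same. For this step the calculation finds a barrier of 26.0 kcal/mol in the gas phase. For acetonitrile, the conductor-like model lowers the barrier by 0.9 kcal/mol; SMD lowers it by 1.4 kcal/mol. The methyl group stays on C2 throughout, and C2 ends up in the double bond to C1. For toluene, the conductor-like model lowers the barrier by 0.4 kcal/mol; SMD lowers it by 1.1 kcal/mol: the first counts as about the same as in the gas phase. In the conductor-like model the barrier comes out about the same in acetonitrile and in toluene: 0.5 kcal/mol apart. The charges are IAO charges. The labelled atoms are C1, C2, C3 and C9 of the pyranone ring and C6 and C8 of the alkyne; at them C3-C8 and C9-C6 form, C1-C2 rises to a double bond, C3-C1 and C2-C9 drop to a single bond, and C8-C6 drops to a double bond. Signs aside, the labelled atoms bear about as much charge at the transition state as at the reactant end of the path. Of every 100 steps computed alike whose labelled atoms bear about as much charge, signs aside, at the transition state, acetonitrile in the conductor-like model lowers the barrier in 46, leaves it about the same in 36 and raises it in 18: this step is one of the 46 with the lower barrier; in SMD acetonitrile lowers this step's barrier.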